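What does the single saddle point of this step look like, and what does reaching it cost? The reaction as drawn is `c1coc(-[c:4]2nc[cH:7][n:2][n:8]2)c1.COB(OC)[C:9]#[CH:5]>>COB(OC)[c:9]1[c:4](-c2ccco2)nc[cH:7][cH:5]1.[N:2]#[N:8]`. As drawn, from left to right, this step is a Diels-Alder reaction of a triazine or pyridazine with an alkyne in which dinitrogen leaves in the same kinetic step. From the saddle point the path followed at this level leads down to the aromatic ring and dinitrogen and passes the bicyclic adduct's geometry without stopping at a minimum.

The drawing has to be read with care: partner A is `c1coc(-[c:4]2nc[cH:7][n:2][n:8]2)c1`, which bears N2, C4, C7 and N8, and partner B is `[CH:5]#[C:9]B(OC)OC`, which bears C5 and C9. Partner A is a six-membered ring with three nitrogens, and the furan ring hangs on C4. C7 carries a hydrogen. In partner B, C9 bears the boron group with its two methoxy groups, and C5 carries a hydrogen. Two bonds must form, C4-C9 and C7-C5. Two must break, C4-N8 and N2-C7, and N2 and N8 leave as dinitrogen. Both substituents stand on the atoms of C4-C9, whereas C7-C5 joins two atoms that carry hydrogen. That leaves questions open. Are the two new bonds equally long at the saddle point? Has the ring stretched there?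

Distances come next. The optimised structure has lengths of 2.49 Å for C4-C9 and 1.90 Å for C7-C5 and 1.38 Å for C4-N8 and 1.40 Å for N2-C7 at the transition state. The ring starts out with C4-N8 measuring 1.34 Å at the reactant end of the path and N2-C7 measuring 1.33 Å.

Bond orders are Wiberg bond orders in the IAO basis and charges are IAO charges, at B3LYP-D3(BJ)/def2-SVP. How far has each bond come, then? The bond order of C7-C5 at the transition state, 0.50, is larger than that of C4-C9, 0.22. On the forming side, C4-C9 stands at 16% of its change in bond order at the transition state, and C7-C5 stands at 35% of its change in bond order. On the breaking side, C4-N8 stands at 12% of its change in bond order, and N2-C7 stands at 20% of its change in bond order.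

And the sequence along the path? Along the path C7-C5 changes before C4-N8, and along the path C4-C9 changes before N2-C7. The path runs in two stages through a single transition state, with no minimum between them. Where does the saddle point lie between the two ends? The saddle point is early, and on average the four forming and breaking bonds stand at 21% of their change in bond order at the transition state.

What remains is the price. The level is B3LYP-D3(BJ)/def2-TZVP//B3LYP-D3(BJ)/def2-SVP in the gas phase, the energies are given in electronic energy and a barrier is counted from the separated molecules, unless something else is named. Which pairing of frontier orbitals lies closer? The gap from the HOMO of partner B to the LUMO of partner A at B3LYP-D3(BJ)/def2-SVP, 5.6 eV, is smaller than the gap from the HOMO of partner A to the LUMO of partner B at B3LYP-D3(BJ)/def2-SVP, 6.0 eV. What does bending each partner into shape cost? The electronic distortion energy of partner A at B3LYP-D3(BJ)/def2-SVP in the gas phase, 21.8 kcal/mol, is larger than that of partner B, 11.7 kcal/mol. The distorted partners then meet with an electronic interaction energy of -19.7 kcal/mol between the two distorted partners at the transition state at B3LYP-D3(BJ)/def2-SVP in the gas phase. For the height of the step, the calculation gives a barrier that comes to 19.0 kcal/mol in electronic energy above the separated molecules at B3LYP-D3(BJ)/def2-TZVP//B3LYP-D3(BJ)/def2-SVP in the gas phase. And where does the step end? It ends at a reaction energy of -93.0 kcal/mol in electronic energy between the separate, relaxed molecules of the two sides at B3LYP-D3(BJ)/def2-TZVP//B3LYP-D3(BJ)/def2-SVP in the gas phase.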